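The forecaster thought at once of an oxygen shifting from one terminus of a three-carbon unit to the other. Let us put the structures on the board and see what we have to work with. The reactant is `C=CC(O)[O:1][CH2:6]/[CH:9]=[CH:7]/O` and the product is `C=CC(O)[O:1][CH:7](O)[CH:9]=[CH2:6]`. In the reactant O1 is bonded to the methylene carbon C6, C6 is bonded to C9, and C9 is doubly bonded to C7, which bears a hydroxyl group. In the product O1 is bonded to C7, and the double bond stands between C9 and C6. So C6-O1 breaks and C7-O1 forms. C9-C6 rises to a double bond, and C7-C9 drops to a single bond. The reacting atoms O1, C6, C9 and C7 make a ring of four atoms at the transition state.

Now the forecaster's reasoning. The forecaster pictured a transition state in which the oxygen would be loosely bound to both carbon termini. It reasoned that a shift of this kind should be orbitally disfavoured in its simplest form. The forecaster pictured an arrangement like a tight ion pair, with negative character expected on the oxygen and cationic character expected on the three-carbon fragment. The forecaster argued that the hydroxyl group on the far terminus would donate into that positive charge, and that this would bring the barrier below that of an unsubstituted allyl ether. The barrier was expected to remain high by ordinary standards all the same. The forecaster judged that reactant and product would be close in energy, so it expected a central transition state. Both partial carbon-oxygen bonds should then be long and of like length, and the forecaster thought the forming one would be marginally the shorter, because in its view the hydroxyl-bearing carbon would attract the oxygen more.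

We turn to the geometry at the saddle point. The calculation gives 2.31 Å for C6-O1 and 2.39 Å for C7-O1 at the transition state. The forming bond is the longer, so the guess that it would be marginally the shorter does not hold. For what goes on inside those contacts we need a convention: the bond orders are of Wiberg's kind, in the IAO basis and the charges are IAO charges, at B3LYP-D3(BJ)/def2-SVP on the data set's geometries. With that, the calculation gives a bond order of 0.32 for C6-O1 at the transition state and a bond order of 0.25 for C7-O1. The carbon backbone shows a bond order of 1.54 for C9-C6 and a bond order of 1.37 for C7-C9. On how far each carbon-oxygen bond has come: C6-O1 has made 68% of its change in bond order, and C7-O1 has made 26% of its change in bond order. On the pair as a whole: on average the two forming and breaking bonds stand at 47% of their change in bond order. The charges the calculation gives are -0.61 e on O1, 0.21 e on C7 and -0.13 e on C6.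

Next the energies, and a word on how we count them: energies are given in electronic energy at B3LYP-D3/TZVP in the gas phase, unless something else is named, and a barrier is counted from the reactant as the data set optimised it on its own. The energies are the RGD1 data set's own, at B3LYP-D3/TZVP; the set assigned the saddle point to this reaction with a trained classifier and reports no path followed from it at a DFT level; bond orders and charges are ours, at B3LYP-D3(BJ)/def2-SVP on the data set's geometries. The data set lists this step in the opposite direction: the side told here as the reactant is the one that it lists as the product, and the barrier told here is counted from the data set's own energies of the saddle point and of that side. For the climb the calculation gives a barrier in electronic energy at B3LYP-D3/TZVP in the gas phase (above the reactant as the data set optimised it on its own) that comes to 47.5 kcal/mol. Between the two sides it gives a reaction energy of -7.3 kcal/mol in electronic energy at B3LYP-D3/TZVP in the gas phase (between the molecules of the two sides, each as the data set optimised it on its own). At this level the calculation puts the product further below the reactant than the forecast of close energies suggested. For the way back it gives a 54.8 kcal/mol reverse barrier in electronic energy at B3LYP-D3/TZVP in the gas phase (above the product as the data set optimised it on its own).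

We go down the board item by item. On the height of the climb: the blind forecast of 42.0 kcal/mol for the barrier in electronic energy at B3LYP-D3/TZVP in the gas phase (above the reactant as the data set optimised it on its own) was 5.5 kcal/mol too low. On the breaking bond: the blind forecast of 2.15 Å for C6-O1 at the transition state was 0.16 Å too short. On the forming bond: the forecast of 2.10 Å for C7-O1 was 0.29 Å too short. On the position of the saddle point: the blind forecast that the transition state would be central holds: this is a central transition state.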